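Read as drawn, the reacting atoms of `CC(=O)C(C)(C)C(N)O` lie on two carbons attached to one central carbon that also bears two methyl groups, and the step is `CC(C)([C:5](C)=[O:4])[CH:6](N)[OH:9]>>CC(C)([CH:5](C)[OH:4])[C:6](N)=[O:9]`. The steps of one class all share one pattern of changing bonds between the same elements; in this step a carbon-hydrogen bond forms, a hydrogen-oxygen bond forms, a carbon-hydrogen bond breaks, a hydrogen-oxygen bond breaks, a carbon-oxygen single bond becomes a double bond and a carbon-oxygen double bond becomes a single bond; the members are steps that start from one molecule, taken from two public data sets and computed anew. Membership goes by the changing bonds and by which of them share an atom, not by what else the molecule bears; the largest member has 10 non-hydrogen atoms.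

C5 is a ketone carbon: it carries a methyl group and a double bond to O4. C6 carries an amino group, the hydrogen H6 and the hydroxyl oxygen O9, which bears H9. Each of these two carbons is bonded to the central carbon, and neither C5 and C6 nor O4 and O9 are bonded to each other. Two hydrogens change places across the central carbon. H6 passes from carbon C6 to carbon C5: C6-H6 breaks and C5-H6 forms. H9 passes from oxygen O9 to oxygen O4: O9-H9 breaks and O4-H9 forms. C6-O9 rises to a double bond and C5-O4 drops to a single bond. At the saddle point, the reacting atoms C5, H6, C6, O9, H9 and O4 form a ring of six atoms. In the product `C[CH:5]([OH:4])C(C)(C)[C:6](N)=[O:9]`, C5 is a secondary alcohol carbon, and C6 is the carbon of a primary amide.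

Both barriers are electronic energies in the gas phase, counted from the minimum at the reactant end of the path, on geometries from B3LYP-D3(BJ)/def2-SVP. The barrier of this step: 51.2 kcal/mol at M06-2X/def2-TZVP; 50.5 kcal/mol at ωB97M-V/def2-TZVP; the move, -0.7 kcal/mol. Its class, 80 steps computed alike, has a median of -0.9 kcal/mol for that change, with eight of ten from -1.5 kcal/mol to -0.3 kcal/mol: this step lies inside that span. What carries over to a next step computed alike is the barrier at M06-2X/def2-TZVP plus the class's median, with an allowance of 0.6 kcal/mol, as an estimate of the barrier at ωB97M-V/def2-TZVP: of the steps counted, eight of ten or more bear that out. With nothing added this step's barriers at M06-2X/def2-TZVP and at ωB97M-V/def2-TZVP lie 0.7 kcal/mol apart; once the median is added the distance is 0.2 kcal/mol (the sum: 50.3 kcal/mol): within the allowance. This step belongs to the 80 steps counted.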